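`C[BH-:7](C)[N+:3](C1CCC1)=[CH2:6]`

I have to make H7-C6 and break B7-H7 in this reaction: `C[BH-:7](C)[N+:3](C1CCC1)=[CH2:6]>>C[B:7](C)[N:3](C1CCC1)[CH3:6]`. I read the left side. B7 carries two methyl groups and H7, and it has a formal minus charge. N3 has a formal plus charge. It is joined to B7, to a four-membered carbon ring, and by a double bond to C6, a methylene end. Now the right side. B7 keeps its two methyl groups and its link to N3, and neither boron nor nitrogen carries a formal charge. C6 has become a methyl group on N3, and H7 is one of its hydrogens. C6-N3 drops to a single bond. The ring on N3 is drawn alike on both sides. So H7 leaves B7 and lands on C6, and both of those atoms are neighbours of N3.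

As drawn, from left to right, this step is a hydride shift from boron to carbon in the Lewis adduct of a borane and an imine. The step starts from the Lewis adduct of the borane and the imine, and the B-N bond stays; the saddle point and the path are computed here for that adduct alone, in the gas phase.

I settle the geometry next. The saddle point and the minima on both sides were optimised at B3LYP-D3(BJ)/def2-SVP, and each other level I take up is a single point on those geometries. Two questions stay open. How high is the barrier at the level of the geometry? How far does that number differ from one level to the next?

Unless the sentence names something else, read every energy as electronic energy at B3LYP-D3(BJ)/def2-SVP in the gas phase and every barrier as measured from the reactant at its lowest located minimum.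

I start at the level of the geometry. The calculation finds a 27.5 kcal/mol barrier above the reactant at its lowest located minimum, in electronic energy at B3LYP-D3(BJ)/def2-SVP in the gas phase. For the whole step from left to right, I write down a reaction energy of -35.0 kcal/mol between the reactant and the product, each at its lowest located minimum, in electronic energy at B3LYP-D3(BJ)/def2-SVP in the gas phase.

Now I keep the geometries and change only the basis set. That single point gives a 27.8 kcal/mol barrier above the reactant at its lowest located minimum, in electronic energy at B3LYP-D3(BJ)/6-31G(d)//B3LYP-D3(BJ)/def2-SVP in the gas phase. The step from left to right comes to a reaction energy of -34.0 kcal/mol between the reactant and the product, each at its lowest located minimum, in electronic energy at B3LYP-D3(BJ)/6-31G(d)//B3LYP-D3(BJ)/def2-SVP in the gas phase. What does that change do to the barrier? In electronic energy in the gas phase, the change from B3LYP-D3(BJ)/def2-SVP to B3LYP-D3(BJ)/6-31G(d)//B3LYP-D3(BJ)/def2-SVP moves the barrier, counted from the reactant at its lowest located minimum, by 0.3 kcal/mol: the two values count as about the same.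

Another basis set now, on those geometries again. I get a 28.0 kcal/mol barrier above the reactant at its lowest located minimum, in electronic energy at B3LYP-D3(BJ)/def2-TZVP//B3LYP-D3(BJ)/def2-SVP in the gas phase. The right side of the step then stands at a reaction energy of -33.5 kcal/mol between the reactant and the product, each at its lowest located minimum, in electronic energy at B3LYP-D3(BJ)/def2-TZVP//B3LYP-D3(BJ)/def2-SVP in the gas phase. What is the shift this time? In electronic energy in the gas phase, the change from B3LYP-D3(BJ)/def2-SVP to B3LYP-D3(BJ)/def2-TZVP//B3LYP-D3(BJ)/def2-SVP moves the barrier, counted from the reactant at its lowest located minimum, by 0.5 kcal/mol: the two values count as about the same.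

Last I change the functional as well, and the geometries stay. This single point yields a 25.8 kcal/mol barrier above the reactant at its lowest located minimum, in electronic energy at PBE0-D3(BJ)/def2-TZVP//B3LYP-D3(BJ)/def2-SVP in the gas phase. The step from left to right comes out with a reaction energy of -35.2 kcal/mol between the reactant and the product, each at its lowest located minimum, in electronic energy at PBE0-D3(BJ)/def2-TZVP//B3LYP-D3(BJ)/def2-SVP in the gas phase. One shift remains to write down. In electronic energy in the gas phase, the change from B3LYP-D3(BJ)/def2-SVP to PBE0-D3(BJ)/def2-TZVP//B3LYP-D3(BJ)/def2-SVP lowers the barrier, counted from the reactant at its lowest located minimum, by 1.7 kcal/mol.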